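`COCc1cc[c:7]([O:4]/[C:2](C(F)(F)F)=[N:8]/C)cc1`

What does this step do to its bonds, and what does its barrier in two kinds of calculation say about a next step of its class? As drawn, the reacting carbon C2 bears a trifluoromethyl group and stands between O4 and N8, N8 carries a methyl group, and O4 links C2 to C7, a carbon of a benzene ring with a methoxymethyl group on the ring carbon opposite C7: `COCc1cc[c:7]([O:4]/[C:2](C(F)(F)F)=[N:8]/C)cc1>>COCc1cc[c:7]([N:8](C)[C:2](C(F)(F)F)=[O:4])cc1`. As drawn, from left to right, this step is a Chapman rearrangement.

The reactant is an aryl imidate. C2 has a double bond to N8 and a single bond to O4, and O4 has a single bond to C7. N8 has two neighbours, C2 and the methyl carbon, and carries no hydrogen. No atom on either side of the arrow carries a formal charge. Both sides hold the same atoms, so nothing enters or leaves, and the benzene ring stands on both sides.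

Four bonds change. Two of them lie at the ring carbon C7: C7-O4 breaks and C7-N8 forms. The other two lie at C2: O4-C2 rises to a double bond and C2-N8 drops to a single bond. The methoxymethyl group, the trifluoromethyl group and the methyl group each stay on the atom that bears them in the reactant.

What is new in the product is an amide group. C2 now bears a double bond to O4, and N8 bears three carbon neighbours: C2, C7 and its methyl carbon.

The geometries come from B3LYP-D3(BJ)/def2-SVP; the barriers, electronic energies in the gas phase, count from the reactant at its lowest located minimum. From B3LYP-D3(BJ)/def2-SVP to ωB97M-V/def2-TZVP this step's barrier goes from 43.8 kcal/mol to 43.8 kcal/mol: by 0.0 kcal/mol. Of its class 117 steps are computed alike: for them that move has a median of +0.3 kcal/mol, and eight of ten lie between -0.8 kcal/mol and +1.3 kcal/mol: this step lies inside that span. The class's median move, +0.3 kcal/mol, is small: what counts on a next step of this class computed alike is the allowance: the barrier at B3LYP-D3(BJ)/def2-SVP with the median added came within 1.1 kcal/mol of the barrier at ωB97M-V/def2-TZVP in eight of ten or more of these steps. For this step too the sum came within the allowance: 44.1 kcal/mol, 0.3 kcal/mol from its barrier at ωB97M-V/def2-TZVP; with nothing added the two barriers lie 0.0 kcal/mol apart; this step is itself among the 117 steps counted.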